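Bonds to settle in `C[Se@@:7](=[O:3])[CH2:5][CH2:2]C(F)(F)C(F)(F)F>>C[Se:7][OH:3].FC(F)(F)C(F)(F)[CH:2]=[CH2:5]`: H2-O3 has to form, H2-C2 and C5-Se7 have to break, C2-C5 rises to a double bond and Se7-O3 drops to a single bond.

As drawn, from left to right, this step is a selenoxide syn elimination.

The reactant is one molecule. Selenium Se7 bears three groups as drawn: a methyl group, the doubly bonded oxygen O3 and the methylene carbon C5. It is drawn with a defined configuration, worth noting for later. C5 is joined to a second methylene carbon, C2, and C2 bears the pentafluoroethyl group, a difluoromethylene unit capped by a trifluoromethyl group. All five fluorines sit on those two carbons beyond C2, and neither carbon is among the reacting atoms. The methyl group on Se7 is a bystander too.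

H2 is one of the two hydrogens on C2; the other one stays there, and C5 keeps both of its hydrogens. O3 carries no hydrogen in the reactant. Reading along the drawn chain gives O3, Se7, C5, C2 and H2 in a row, with O3 and H2 at the two ends, and the new bond H2-O3 joins those ends. At the saddle point the reacting atoms form a ring of five atoms, and these are the five atoms of that row.

C5-Se7 is the one link between the selenium part and the carbon chain, so the products are two molecules. In `C[Se:7][OH:3]`, Se7 bears the methyl group and a hydroxyl group made of O3 and the former H2. In `[CH2:5]=[CH:2]C(F)(F)C(F)(F)F`, C2 and C5 form a terminal alkene, with the pentafluoroethyl group on C2.

In this class one molecule passes through the saddle point; level, geometries and harmonic frequencies: B3LYP-D3(BJ)/def2-SVP; an ideal gas, 298.15 K, 1 atm; barriers count from the reactant at its lowest located minimum. The Gibbs free energy of activation is the electronic barrier plus the changes in zero-point energy and thermal enthalpy, plus the entropy term, which is minus the temperature times the change in entropy. In electronic energy 17.4 kcal/mol, in free energy 14.3 kcal/mol: this reaction's correction comes to -3.1 kcal/mol. 69 reactions counted for the class: a median correction of -3.6 kcal/mol, four in five between -4.3 kcal/mol and -3.0 kcal/mol; here it lies inside that range. What to try on a further reaction of the class: take off 3.6 kcal/mol, allow a margin of 0.7 kcal/mol; at least four cases in five stayed inside that. For this reaction the median correction gives 13.8 kcal/mol, the computed barrier 14.3 kcal/mol: a gap of 0.5 kcal/mol, inside the margin.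

How often such an estimate holds was counted on some computed cases of the class; for further cases it may hold less often.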